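`C[C:2](=[C:8](\N)O)/[CH:9]=[CH:7]/N`

On the reacting atoms as drawn, C8 carries an amino group and a hydroxyl group, C2 a methyl group, C7 an amino group and C9 a hydrogen: `C[C:2](=[C:8](\N)O)/[CH:9]=[CH:7]/N>>C[C:2]1=[CH:9][CH:7](N)[C:8]1(N)O`. The steps of one class all share one pattern of changing bonds between the same elements; in this step a carbon-carbon bond forms, a carbon-carbon single bond becomes a double bond and two carbon-carbon double bonds become single bonds; the members are steps that start from one molecule, taken from a public data set and computed anew. Membership goes by the changing bonds and by which of them share an atom, not by what else the molecule bears; the largest member has 10 non-hydrogen atoms. The reactant is an open-chain diene with four carbons in a row: C8, C2, C9, C7. Its double bonds are C8-C2 and C9-C7, joined through the single bond C2-C9. The hydroxyl group on C8 stands on a double-bonded carbon, which gives an enol unit, and both amino groups also stand on double-bonded carbons. The two ends of the chain differ: C8 bears no hydrogen, while C7 bears one. In this step C8-C7 forms between those two ends, and at the saddle point the reacting atoms form a ring of four atoms. C8-C2 drops to a single bond, C9-C7 drops to a single bond, and C2-C9 rises to a double bond. The product `C[C:2]1=[CH:9][CH:7](N)[C:8]1(N)O` is a cyclobutene, with a new four-membered carbon ring whose double bond is C2-C9. C7 is now a saturated ring carbon with its amino group and hydrogen, and C8 a saturated ring carbon with its amino and hydroxyl groups; each is a stereocentre, left undefined in the drawing. Barriers from the minimum at the reactant end of the path, in electronic energy, in the gas phase, on geometries optimised at B3LYP-D3(BJ)/def2-SVP. At M06-2X/def2-TZVP this step's barrier is 42.8 kcal/mol, at ωB97M-V/def2-TZVP 41.4 kcal/mol: a move by -1.4 kcal/mol. For that change the class's median is -1.5 kcal/mol over 388 steps computed alike; eight of ten lie between -1.9 kcal/mol and -1.1 kcal/mol; this step lies inside that span. The barrier at ωB97M-V/def2-TZVP of a next step computed alike is estimated by its barrier at M06-2X/def2-TZVP with the class's median added, give or take 0.4 kcal/mol: it held in eight of ten or more of these steps. Left as it stands, this step's 42.8 kcal/mol at M06-2X/def2-TZVP lies 1.4 kcal/mol from its barrier at ωB97M-V/def2-TZVP; the class's median added gives a sum of 41.3 kcal/mol, 0.1 kcal/mol away: within the allowance. This step is itself among the 388 steps counted.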